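`C/[N+:5]([CH2-:1])=[CH:7]/[C:3](C)=O.O=[N+]([O-])[CH:4]=[CH2:8]>>C[N:5]1[CH2:1][C@H:4]([N+](=O)[O-])[CH2:8][C@@H:7]1[C:3](C)=O`

`C/[N+:5]([CH2-:1])=[CH:7]/[C:3](C)=[O:9].C[Se][CH:4]=[CH2:8]>>C[Se][C@@H:4]1[CH2:1][N:5](C)[C@H:7]([C:3](C)=[O:9])[CH2:8]1`

Taken from left to right as drawn, each of the two reactions is a 1,3-dipolar cycloaddition of an azomethine ylide to an alkene.

A single group on C4 separates the two reactions: the nitro member carries a nitro group there, the methylseleno member a methylseleno group. The left-hand side of each reaction holds two separate molecules. One is the azomethine ylide, the same in both members: the methylene carbon C1 bears the formal negative charge and is bonded to the positively charged N5, which is double-bonded to C7; C7 carries an acetyl group through C3. The other is the alkene, in which C4 is double-bonded to the methylene carbon C8. The right-hand side of each reaction is one molecule, built on a five-membered ring with one nitrogen atom. In both members, C7-C8 forms and C1-C4 forms. C8-C4 drops to a single bond, and the double bond between N5 and C7 is a single bond on the right-hand side, where the formal charges on C1 and N5 are gone. The changed group stands directly on C4, an atom whose bonds change, on each side: on the left-hand side C4 is an alkene carbon, and on the right-hand side a ring carbon bonded to C1 and C8.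

A difference of 1.0 kcal/mol or less is too close to call; above that, the lower reaction energy is the more negative or less positive one; either member's reaction energy is a difference between the separate, relaxed molecules of the two sides: right-hand side less left-hand side; only the level changes; the reaction energies stay electronic and in the gas phase; the structures of reactants and products were optimised once, at B3LYP-D3(BJ)/def2-SVP, and both levels use them.

At M06-2X/def2-TZVP the nitro member shows a reaction energy of -56.8 kcal/mol, the methylseleno member one of -50.5 kcal/mol; the two differ by 6.3 kcal/mol, with the nitro member the lower.

The reaction energies at ωB97M-V/def2-TZVP are -60.9 kcal/mol (the nitro member) and -55.1 kcal/mol (the methylseleno member); the difference comes to 5.8 kcal/mol, and the lower value belongs to the nitro member.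

The methylseleno member's reaction energy less the nitro member's equals the energy of an exchange on paper, in which the methylseleno member's reaction runs forwards and the nitro member's backwards.

The step from M06-2X/def2-TZVP to ωB97M-V/def2-TZVP changes the reaction energy of the nitro member by -4.1 kcal/mol and that of the methylseleno member by -4.6 kcal/mol; the difference was +6.3 kcal/mol and becomes +5.8 kcal/mol: a change of 0.5 kcal/mol.

In this class, where 603 pairs of 487 reactions are counted, by size, reaction energies shift by 4.4 kcal/mol in the median and differences change by 0.3 kcal/mol; eight in ten differences change by no more than 0.7 kcal/mol; a lower member is named at M06-2X/def2-TZVP in 473 pairs; at ωB97M-V/def2-TZVP that member stays lower in 445, gives way in none, and the call is too close in 28; this pair is one of the pairs counted for the class.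

If a further pair from the class is to be judged, take the difference as it stands at M06-2X/def2-TZVP and use that value at ωB97M-V/def2-TZVP: eight pairs out of ten stay within 0.7 kcal/mol; the lower member stays the lower in 445 of 473 pairs that can be ranked; a difference changes by 0.3 kcal/mol in the median, a reaction energy on its own shifts by 4.4 kcal/mol: at least twice as much; the counts compare one setting with the other and give no verdict on either level.

Carried over unchanged, this pair's difference would be off by 0.5 kcal/mol, within the 0.7 kcal/mol allowed; the ranking is the same both times: the nitro member lies lower at M06-2X/def2-TZVP and at ωB97M-V/def2-TZVP.

How often such an estimate holds was counted on some computed cases of the class; for further cases it may hold less often.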